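A phenyl ring with fluorine para to the azide sits on one end of the azide chain, and a methyl group and a hydroxymethyl group sit on the two carbons of the alkyne: `Fc1ccc([N:1]=[N+:3]=[N-:8])cc1.C[C:2]#[C:5]CO>>C[c:2]1[n:1](-c2ccc(F)cc2)[n:3][n:8][c:5]1CO`. The step drawn here, read from left to right, is a 1,3-dipolar cycloaddition of an azide to an alkyne.

The azide `Fc1ccc([N:1]=[N+:3]=[N-:8])cc1` is a chain of three nitrogens. N1 is the nitrogen bonded to the ring carbon; N3, in the centre of the chain, carries a formal positive charge; N8, at the free end, carries a formal negative charge. N1-N3 and N3-N8 are both drawn as double bonds. The alkyne `C[C:2]#[C:5]CO` has C2 and C5 joined by a triple bond, with a substituent on each carbon. C2 bears the methyl group. C5 bears the methylene carbon of the hydroxymethyl group, and the hydroxyl oxygen stands one atom further along that chain.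

Two bonds form. N1-C2 joins the nitrogen that bears the phenyl ring to the carbon that bears the methyl group. N8-C5 joins the free end of the azide to the carbon that bears the hydroxymethyl group. N1-N3, N3-N8 and C2-C5 remain as links between the same atoms. At the saddle point the reacting atoms N1, N3, N8, C5 and C2 form a ring of five atoms.

The product `C[c:2]1[c:5](CO)[n:8][n:3][n:1]1-c1ccc(F)cc1` holds a new five-membered ring of three nitrogens and two carbons. In that ring N1 bears the fluorophenyl group, C2 the methyl group and C5 the hydroxymethyl group, and the product is drawn with neither of the formal charges of the azide.

B3LYP-D3(BJ)/def2-SVP for energies, geometries and harmonic frequencies alike, ideal gases at 298.15 K and 1 atm each; in this class two molecules meet at the saddle point, and barriers count from the separated molecules. A Gibbs free energy of activation adds to the electronic barrier the changes in zero-point energy, thermal enthalpy and, times minus the temperature, entropy. 12.5 kcal/mol in electronic energy, 27.2 kcal/mol in free energy: a correction of +14.7 kcal/mol. Two molecules become one unit at the saddle point, so free motion turns into vibration: the entropy term alone comes to +14.3 kcal/mol. In the 132 reactions counted for this class the median correction is +12.4 kcal/mol, four in five from +11.5 kcal/mol to +14.1 kcal/mol; here it lies over that range. Among these reactions a correction of +12.4 kcal/mol brought the electronic barrier to the one in free energy, within a margin of 1.7 kcal/mol, in at least four cases in five. For this reaction the sum is 24.9 kcal/mol, the computed barrier 27.2 kcal/mol: a gap of 2.3 kcal/mol, outside the margin.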